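In `COC(=O)[C:3]#[N+:7][S-:6].COC[C:1]#[N:5]>>COC[c:1]1[s:6][n:7][c:3](C(=O)OC)[n:5]1`, an ester group sits directly on C3, and C3 is triply bonded to N7. N7 carries the formal positive charge and is bonded to S6, which carries the formal negative charge. On the other partner, C1 is triply bonded to N5 and bears a methylene group with a methoxy group on it. S6 and N5 are the bare ends of their molecules, with no group on either. Two bonds form, C3-N5 and S6-C1. The product holds a five-membered ring of two carbons, two nitrogens and one sulfur, with the ester group and the methoxymethyl arm still in place on their carbons. Neither triple bond survives in the drawing.

The step drawn here, read from left to right, is a 1,3-dipolar cycloaddition of a nitrile sulfide to a cyano group.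

For anyone planning this reaction, the first question is plain: how high is the barrier? Others come straight after it. Does that height stay put when the electronic energy gives way to the other kinds of energy a chemist quotes? How far does it move with the method, on the same structures? And what does a surrounding solvent do to it?

One convention first: unless the sentence names something else, read every energy as electronic energy at ωB97M-V/def2-TZVP on geometries from B3LYP-D3(BJ)/def2-SVP in the gas phase and every barrier as measured from the separated molecules. On that footing the calculation finds a 6.2 kcal/mol barrier at ωB97M-V/def2-TZVP//B3LYP-D3(BJ)/def2-SVP in the gas phase, in electronic energy, above the separated molecules.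

Now the other kinds of energy, one at a time. Next comes a 7.0 kcal/mol barrier at ωB97M-V/def2-TZVP//B3LYP-D3(BJ)/def2-SVP in the gas phase, in electronic energy with zero-point energy, above the separated molecules. After it stands a 6.6 kcal/mol barrier at ωB97M-V/def2-TZVP//B3LYP-D3(BJ)/def2-SVP in the gas phase, in enthalpy, above the separated molecules.

The quantity a rate constant depends on is the reversible work of taking the starting molecules up to the saddle point at a chosen temperature and concentration. For this pair of molecules the calculation arrives at a 19.3 kcal/mol barrier at ωB97M-V/def2-TZVP//B3LYP-D3(BJ)/def2-SVP in the gas phase, in free energy (harmonic, 1 atm), above the separated molecules. Two choices remain inside that number. Changing one gives a 20.2 kcal/mol barrier at ωB97M-V/def2-TZVP//B3LYP-D3(BJ)/def2-SVP in the gas phase, in free energy (low modes after Grimme, 1 atm), above the separated molecules. Changing the other alone gives a 17.4 kcal/mol barrier at ωB97M-V/def2-TZVP//B3LYP-D3(BJ)/def2-SVP in the gas phase, in free energy (harmonic, 1 M), above the separated molecules. Changing both gives an 18.3 kcal/mol barrier at ωB97M-V/def2-TZVP//B3LYP-D3(BJ)/def2-SVP in the gas phase, in free energy (low modes after Grimme, 1 M), above the separated molecules.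

Now the structures stay as they are, and only the method that prices them changes. Keeping the structures of the saddle point and of the minima on both sides as B3LYP-D3(BJ)/def2-SVP gave them, the barrier in electronic energy above the separated molecules in the gas phase is 2.9 kcal/mol at B3LYP-D3(BJ)/def2-SVP, 5.9 kcal/mol at M06-2X/6-31G(d), 4.6 kcal/mol at PBE0-D3(BJ)/def2-TZVP and 6.2 kcal/mol at ωB97M-V/def2-TZVP. Put as a shift, from B3LYP-D3(BJ)/def2-SVP to M06-2X/6-31G(d)//B3LYP-D3(BJ)/def2-SVP the barrier, counted from the separated molecules, rises by 3.0 kcal/mol; both barriers are in electronic energy in the gas phase. From B3LYP-D3(BJ)/def2-SVP to PBE0-D3(BJ)/def2-TZVP//B3LYP-D3(BJ)/def2-SVP the barrier, counted from the separated molecules, rises by 1.7 kcal/mol; both barriers are in electronic energy in the gas phase.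

The last thing to try is a surrounding solvent, with two continuum models for each of two solvents. For the first solvent, the barrier, counted from the separated molecules, rises by 2.7 kcal/mol on the way from the gas phase into a conductor-like polarizable continuum model of acetonitrile, at B3LYP-D3(BJ)/def2-SVP, in electronic energy. The barrier, counted from the separated molecules, rises by 3.1 kcal/mol on the way from the gas phase into the SMD (solvation model based on density) continuum model of acetonitrile, at B3LYP-D3(BJ)/def2-SVP, in electronic energy. Turning to the second solvent, the barrier, counted from the separated molecules, rises by 1.4 kcal/mol on the way from the gas phase into a conductor-like polarizable continuum model of toluene, at B3LYP-D3(BJ)/def2-SVP, in electronic energy. The barrier, counted from the separated molecules, rises by 2.1 kcal/mol on the way from the gas phase into the SMD (solvation model based on density) continuum model of toluene, at B3LYP-D3(BJ)/def2-SVP, in electronic energy.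

Beyond the saddle point the path runs on to the ring. The ring closes with a -46.9 kcal/mol reaction energy at B3LYP-D3(BJ)/def2-SVP in the gas phase, in electronic energy, between the minima at the two ends of the path. The step ends with a -55.2 kcal/mol reaction energy at ωB97M-V/def2-TZVP//B3LYP-D3(BJ)/def2-SVP in the gas phase, in electronic energy, between the minima at the two ends of the path.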